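What sits on the reacting atoms, and what sits next to them? That much needs no calculation. The step as drawn is `C[C@@H:9]1[O:8][C:4](=O)[CH2:3][CH:5]=[C:6]1Br>>C/[CH:9]=[C:6](\Br)[CH:5]=[CH2:3].O=[C:4]=[O:8]`. The reactant `C[C@@H:9]1[O:8][C:4](=O)[CH2:3][CH:5]=[C:6]1Br` holds a six-membered ring. C9 carries a methyl group and a hydrogen, and it is bonded to O8 and to C6. C6 carries the bromine and stands in a double bond to C5. C4 is the carbonyl carbon of the ester group, joined to O8 on one side and to the methylene carbon C3 on the other. C3 in turn is bonded to C5.

As drawn, from left to right, this step is a retro-hetero-Diels-Alder loss of carbon dioxide from a 3,6-dihydro-2-pyranone to a diene.

Which bonds have to change? Comparing the two sides of the drawing, C3-C4 breaks and C9-O8 breaks. C3-C5 rises to a double bond, C6-C9 rises to a double bond, O8-C4 rises to a double bond, and C5-C6 drops to a single bond. C4 and its two oxygens make up carbon dioxide, `O=C=O`. The remaining ring carbons, with the methyl group and the bromine, make up the diene `C=C/C(Br)=C/C`.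

What might be said from the structures alone? From these structures one would expect electrons to move around a closed loop, and that should give a single transition state with no intermediate. The two breaking bonds were not expected to behave alike. The forecaster reasoned that stretching C9-O8 would build a partial positive charge on C9, which the methyl group and the neighbouring double bond could stabilise. O8 should tolerate negative charge as part of the ester group. C3-C4 was expected to have less to gain from polarisation. The forecaster concluded that C9-O8 would be stretched further than C3-C4 at the transition state. The forecaster judged that forming a conjugated diene and carbon dioxide would leave the reaction roughly thermoneutral, and it reasoned that the transition state should sit near the middle of the path. The forecaster guessed a figure for the barrier as well.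

An expectation settles nothing on its own. A sceptic wants four things from the calculation: where the transition state lies, what the barrier comes to, which of the two breaking bonds goes on ahead, and whether the path holds any stopping place.

Every energy and every bond order needs its terms named. What follows is electronic energy at B3LYP-D3(BJ)/def2-SVP in the gas phase wherever nothing else is named, with each barrier counted from the minimum at the reactant end of the path. The charges are IAO charges and the bond orders are of Wiberg's kind, in the IAO basis.

What has to be looked at in the molecule are the two breaking bonds, their lengths and their bond orders. 4% into the stretch of the path in which the bonds change, the electronic energy at B3LYP-D3(BJ)/def2-SVP in the gas phase stands at 14.5 kcal/mol above the minimum at the reactant end of the path; C3-C4 is 1.53 Å long (bond order 0.94), C9-O8 is 1.63 Å long (0.81).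

The next thing to ask is where along this stretch the highest point comes. The transition state lies at 53% of the stretch of the path in which the bonds change. The blind forecast that the transition state would be central holds: judged by how far the bond changes have come, the transition state is central.

And how high does that transition state stand? The calculation arrives at a barrier in electronic energy above the minimum at the reactant end of the path at B3LYP-D3(BJ)/def2-SVP in the gas phase that comes to 37.7 kcal/mol. Right beside that comes a barrier in electronic energy above the minimum at the reactant end of the path at ωB97M-V/def2-TZVP//B3LYP-D3(BJ)/def2-SVP in the gas phase that comes to 43.6 kcal/mol. The blind forecast of 38.0 kcal/mol for the barrier in electronic energy above the minimum at the reactant end of the path at B3LYP-D3(BJ)/def2-SVP in the gas phase was 0.3 kcal/mol too high, which counts as a hit.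

That leaves the two breaking bonds. Do they go together, or does one of them run on ahead? C9-O8 is further along than C3-C4 at the transition state. One structure is one snapshot, though. At what point of the path is each bond half changed? C9-O8 is half changed at 41% of the stretch of the path in which the bonds change, and C3-C4 is half changed at 60% of that stretch. Concerning the sequence, the blind forecast that C9-O8 would change before C3-C4 along the path holds: along the path C3-C4 lags behind C9-O8.

Could the path still hold an intermediate somewhere between those two points? As for the form of the path, the forecast that the path would run in one stage holds: the path runs in one stage.

What is left to check is how much of the two breaking bonds remains toward the far side of the stretch. 98% into the stretch of the path in which the bonds change, the electronic energy at B3LYP-D3(BJ)/def2-SVP in the gas phase stands at 18.1 kcal/mol above the minimum at the reactant end of the path; C3-C4 is 2.39 Å long (bond order 0.08), C9-O8 is 2.45 Å long (0.02). The point at 98% of that stretch is not the path's end: its energy stands 18.5 kcal/mol above the minimum at the product end of the path. The calculation finds a -0.4 kcal/mol reaction energy in electronic energy between the minima at the two ends of the path at B3LYP-D3(BJ)/def2-SVP in the gas phase.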